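Two groups stand at the reacting atoms of `N#CC[N:3]=[N+:1]=[N-:5].CO[C:4]#[CH:2]>>CO[c:4]1[n:5][n:1][n:3](CC#N)[cH:2]1`: a cyanomethyl group on the azide and a methoxy group on the alkyne. The step drawn here, read from left to right, is a 1,3-dipolar cycloaddition of an azide to an alkyne.

The azide `N#CC[N:3]=[N+:1]=[N-:5]` is a chain of three nitrogens. N3 carries the cyanomethyl group, a methylene carbon that bears the cyano group, and is double-bonded to N1. N1 is the central nitrogen, with a formal positive charge. N5 is the terminal nitrogen, with a formal negative charge and no substituent. The alkyne `CO[C:4]#[CH:2]` has a triple bond between C2 and C4. C2 is the terminal carbon and carries a hydrogen; C4 is bonded directly to the oxygen of the methoxy group. In the azide, a methylene carbon stands between N3 and the cyano group, whereas in the alkyne, no atom stands between C4 and the oxygen.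

The two ends of the alkyne differ, and the step as drawn pairs them with the two ends of the azide in one specific way. The N3-C2 bond forms at the hydrogen-bearing carbon, and the N5-C4 bond forms at the methoxy-bearing carbon. N1-N5 and C2-C4 each remain between the same two atoms, and neither breaks. What is new in the product `CO[c:4]1[n:5][n:1][n:3](CC#N)[cH:2]1` is a five-membered triazole ring of three nitrogens and two carbons, with no formal charges; N3 keeps the cyanomethyl group, C2 its hydrogen and C4 its methoxy group.

Barriers from the separated molecules, in electronic energy, in the gas phase, on geometries optimised at B3LYP-D3(BJ)/def2-SVP. From B3LYP-D3(BJ)/def2-SVP to B3LYP-D3(BJ)/def2-TZVP this step's barrier goes from 14.6 kcal/mol to 18.5 kcal/mol: by +3.9 kcal/mol. Over 125 steps of the class, computed alike, that change has a median of +3.6 kcal/mol; its middle eight tenths run from +3.0 kcal/mol to +4.8 kcal/mol: this step lies inside that span. For a next step of this class computed alike: add the class's median to the barrier at B3LYP-D3(BJ)/def2-SVP and allow for 1.2 kcal/mol: so near the sum came to the barrier at B3LYP-D3(BJ)/def2-TZVP in eight of ten or more of these steps. Tried on this step: 18.2 kcal/mol expected, 18.5 kcal/mol found at B3LYP-D3(BJ)/def2-TZVP: off by 0.3 kcal/mol, inside the allowance.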